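Picture the forecaster with nothing but the drawn structures. The forecaster thought at once of a ring that would give up dinitrogen and shrink. You can read the outline off the drawing yourself. The reactant is `NC1=[CH:8][N:9]=[N:5][C:2](=O)C1`, a ring of six atoms. The products are `NC1=[CH:8][C:2](=O)C1`, a ring of four atoms, and `[N:5]#[N:9]`. Between these pictures C2-N5 breaks, C8-N9 breaks and C2-C8 forms, so the four reacting atoms make up a ring of four at the saddle point.

How high would the barrier be? The forecaster reasoned that the reactant ring would be stabilised by delocalisation and that this stabilisation would be lost in the product. It reasoned that the small product ring would be costly and that the stability of dinitrogen would offset this only in part. The forecaster concluded that the climb should be high. It also expected that the bonding would have reorganised a great deal at the saddle point, so the transition state should be late.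

What about the two breaking bonds? The forecaster judged C2-N5 to be the weaker of the two, with its cleavage expected to be helped by the neighbouring carbonyl group. The forecaster mistook C8-N9, a single bond in the drawing, for a double bond supported by the amino group, and so thought it should resist cleavage. It therefore expected a long C2-N5 at the saddle point and guessed a moderately stretched C8-N9.

Now to the calculation.

Bond orders (Wiberg, IAO basis) and IAO charges are ours, at B3LYP-D3(BJ)/def2-SVP on the geometries of the RGD1 data set. The saddle point and the energies are that set's own: electronic energies at B3LYP-D3/TZVP in the gas phase, each side as the set optimised it, each molecule on its own. The set assigned the saddle point to this reaction with a trained classifier, and it reports no path followed from it at a DFT level.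

Look at the geometry of the four-atom ring, where the calculation gives 2.22 Å for C2-C8 and 1.84 Å for C2-N5 and 2.06 Å for C8-N9 at the transition state. How do the two breaking bonds stand side by side? In length, C2-N5 at the transition state, 1.84 Å, is shorter than C8-N9, 2.06 Å. In bond order, the bond order of C2-N5 at the transition state, 0.44, and that of C8-N9, 0.40, are about the same. The nitrogen pair shows a bond order of 2.40 for N5-N9 at the transition state. How far has each bond come? For the breaking bonds, C2-N5 has made 61% of its change in bond order, and C8-N9 has made 69% of its change in bond order. For the forming bond, C2-C8 has made 28% of its change in bond order. Over the set, the three forming and breaking bonds have made 52% of their change in bond order on average.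

Then the energies. The calculation gives a 64.8 kcal/mol barrier above the reactant. For the whole step it gives a -35.0 kcal/mol reaction energy. For the way back it gives a 99.8 kcal/mol reverse barrier above the separate products. The forward step is downhill at this level, so the guess that the stability of dinitrogen would only partly offset the cost of the small ring does not hold.

You can now go through the items one by one. On the height of the climb: the blind forecast of 52.0 kcal/mol for the barrier was 12.8 kcal/mol too low. On the character of the saddle point: the blind forecast that the transition state would be late does not hold: this is a central transition state. On the acyl side of the ring: the blind forecast of 2.05 Å for C2-N5 at the transition state was 0.21 Å too long. On the other carbon-nitrogen bond: the forecast of 1.65 Å for C8-N9 was 0.41 Å too short.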